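On seeing `COC(=O)CC[S:8]C.C1CC1[CH2:2][Cl:9]>>COC(=O)CC[S@@+:8](C)[CH2:2]C1CC1.[Cl-:9]` the forecaster thought of sulfur striking the methylene carbon from the side opposite the chlorine. As drawn, from left to right, this step is a bimolecular alkylation of a sulfide by an alkyl halide to a sulfonium salt. Partner A is `COC(=O)CC[S:8]C`, which bears S8, and partner B is `[Cl:9][CH2:2]C1CC1`, which bears C2 and Cl9.

The drawing settles a few things at once. S8 carries a methyl group and a chain that ends in an ester group. C2 is a methylene carbon joined to Cl9 and to a three-membered ring. The S8-C2 bond forms and the C2-Cl9 bond breaks. Two neutral molecules go in, and a sulfonium cation and a chloride anion come out.

How hard should that be? The forecaster reasoned that a neutral sulfide would be a soft and unremarkable attacker. It argued that chloride would be a mediocre leaving group. The ester group was thought to pull on sulfur only weakly from its distance. A primary carbon with a compact ring on it should be open to attack from behind. The small ring might also give some electron density to that carbon and ease the climb slightly. The forecaster inferred a figure for the barrier from these points. The forecaster pictured a central transition state with the two bonds changing nearly in step. It guessed a stretched length for each of them.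

What has to be established before any of this can be tested? There must be a genuine saddle point between the two sides. The optimised structure carries a single imaginary frequency of 249i cm-1.

How far apart are sulfur and carbon at that point? A yardstick is needed, and the finished bond supplies it: the path ends with an S8-C2 distance of 1.85 Å at the product end of the path. The saddle point itself has an S8-C2 distance of 2.63 Å at the transition state. The forecast of 2.50 Å for S8-C2 came out 0.13 Å too short, which counts as a hit.

The chlorine side needs the same yardstick, and here it lies at the start: the path opens with a C2-Cl9 distance of 1.85 Å at the reactant end of the path. The saddle point has a C2-Cl9 distance of 2.54 Å at the transition state. The forecast of 2.40 Å for C2-Cl9 came out 0.14 Å too short, which counts as a hit.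

Distances alone give no measure of how much of a bond exists, and that has to be asked separately. For this question, by bond order is meant the Wiberg bond order in the IAO basis, by charge the IAO charge. The saddle point has a bond order of 0.30 for S8-C2 at the transition state and a bond order of 0.32 for C2-Cl9. Set against each bond's own span, S8-C2 stands at 31% of its change in bond order, and C2-Cl9 stands at 66% of its change in bond order. By this measure the breaking bond runs ahead of the forming one, so the two are less in step than the forecaster pictured. What of the motion that carries the system across? S8-C2 makes up 50% of the stretching of the two forming and breaking bonds in the imaginary mode, and C2-Cl9 makes up 50% of the stretching of the two forming and breaking bonds in the imaginary mode.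

Where, then, does the saddle point lie on the path? The two forming and breaking bonds have made 49% of their change in bond order on average at the transition state. The blind forecast that the transition state would be central holds: the saddle point is central. Is there any stop on the way from one side to the other? Along the path the bonds change in one stage.

What do the atoms carry at each end of this comparison? Sulfur is the place to start: the reactant end of the path has 0.03 e on S8 at the reactant end of the path, and the transition state has 0.20 e on S8 at the transition state. The carbon between the two bonds goes from -0.19 e on C2 at the reactant end of the path to -0.08 e on C2 at the transition state. The chlorine shows -0.20 e on Cl9 at the reactant end of the path and -0.73 e on Cl9 at the transition state.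

Only now can the energies be asked for, and their terms must be fixed beforehand: the level is B3LYP-D3(BJ)/ma-def2-SVP (with p functions on hydrogen) in a conductor-like polarizable continuum model of acetonitrile and the energies are given in electronic energy, unless something else is named; a barrier is counted from the separated molecules; the geometries were optimised in that medium too. Do the two sides of the drawing differ in energy? The step as a whole carries a -7.9 kcal/mol reaction energy in electronic energy between the separate, relaxed molecules of the two sides at B3LYP-D3(BJ)/ma-def2-SVP (with p functions on hydrogen) in a conductor-like polarizable continuum model of acetonitrile.

Which pair of orbitals should a sceptic look at? The separate molecules answer that. Partner A has the HOMO of partner A at -6.3 eV and the LUMO of partner A at -0.4 eV. Partner B has the HOMO of partner B at -8.0 eV and the LUMO of partner B at 0.0 eV. Across the two molecules, the gap from the HOMO of partner A to the LUMO of partner B, 6.3 eV, is smaller than the gap from the HOMO of partner B to the LUMO of partner A, 7.6 eV.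

One question remains, and it is the one the forecast began with. What does it cost to bend each molecule into its saddle-point shape, what comes back when the two meet, and what height does that leave? The 1.4 kcal/mol of electronic energy to distort partner A, the 19.9 kcal/mol of electronic energy to distort partner B and the electronic interaction energy of -11.6 kcal/mol between them add up to the barrier of 9.7 kcal/mol in electronic energy above the separated molecules at B3LYP-D3(BJ)/ma-def2-SVP (with p functions on hydrogen) in a conductor-like polarizable continuum model of acetonitrile. The blind forecast of 22.0 kcal/mol for the barrier in electronic energy above the separated molecules at B3LYP-D3(BJ)/ma-def2-SVP (with p functions on hydrogen) in a conductor-like polarizable continuum model of acetonitrile came out 12.3 kcal/mol too high. On the same geometries the more reliable ωB97M-V/def2-TZVP gives this step a barrier of 19.7 kcal/mol and a reaction energy of -0.9 kcal/mol.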